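The reactant `COC(=O)[C@H:5]1[CH2:9][C:8](=O)[O:4]1` is a four-membered lactone carrying a methyl ester group. That ester group sits on C5, the ring carbon that also bears the ring oxygen O4. Next to C5 stands the methylene carbon C9, and C9 is joined to the carbonyl carbon C8, which closes the ring through O4. Two bonds break, C9-C8 and C5-O4. C9-C5 rises to a double bond, and O4-C8 rises to a double bond. The products are `C=CC(=O)OC` and `O=C=O`, reached through a transition state in which the carbonyl of the methyl ester is s-cis to the forming C9-C5 double bond.

The forecaster pictured C5-O4 loosening with some positive character on C5. It reasoned that the ester group would not welcome that charge and would keep the barrier high. The forecaster argued that conjugation of the forming double bond with the ester carbonyl should give back some stabilization. Breaking two strong sigma bonds together was expected to be demanding in any case. The forecaster reasoned that the opened ring, the very stable carbon dioxide and the conjugated alkene should all push the step downhill.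

Two energies now matter: the climb to the saddle point and the overall change. What follows is electronic energy at ωB97M-V/def2-TZVP on geometries from B3LYP-D3(BJ)/def2-SVP in the gas phase wherever nothing else is named, with each barrier counted from the reactant at its lowest located minimum. For the climb, the calculation arrives at a barrier of 44.8 kcal/mol in electronic energy above the reactant at its lowest located minimum at ωB97M-V/def2-TZVP//B3LYP-D3(BJ)/def2-SVP in the gas phase. On the height of the saddle point, the blind forecast of 40.0 kcal/mol for the barrier in electronic energy above the reactant at its lowest located minimum at ωB97M-V/def2-TZVP//B3LYP-D3(BJ)/def2-SVP in the gas phase came out 4.8 kcal/mol too low. The overall change comes out as a reaction energy of -13.0 kcal/mol in electronic energy between the separate, relaxed molecules of the two sides at ωB97M-V/def2-TZVP//B3LYP-D3(BJ)/def2-SVP in the gas phase. The blind forecast of -20.0 kcal/mol for the reaction energy in electronic energy between the separate, relaxed molecules of the two sides at ωB97M-V/def2-TZVP//B3LYP-D3(BJ)/def2-SVP in the gas phase came out 7.0 kcal/mol too low.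

The next question concerns the level of theory. Keeping the structures of the saddle point and of the minima on both sides as B3LYP-D3(BJ)/def2-SVP gave them, the barrier in electronic energy above the reactant at its lowest located minimum in the gas phase is 39.0 kcal/mol at B3LYP-D3(BJ)/def2-SVP, 38.8 kcal/mol at B3LYP-D3(BJ)/6-31G(d), 36.6 kcal/mol at B3LYP-D3(BJ)/def2-TZVP, 44.4 kcal/mol at ωB97X-D/def2-TZVP and 44.8 kcal/mol at ωB97M-V/def2-TZVP. Each of these values can be set against the level that supplied the geometries. A change of basis set alone is the simplest case: going from B3LYP-D3(BJ)/def2-SVP to B3LYP-D3(BJ)/6-31G(d)//B3LYP-D3(BJ)/def2-SVP, in electronic energy in the gas phase, moves the barrier, counted from the reactant at its lowest located minimum, by 0.2 kcal/mol, which counts as about the same. Staying with the same functional, going from B3LYP-D3(BJ)/def2-SVP to B3LYP-D3(BJ)/def2-TZVP//B3LYP-D3(BJ)/def2-SVP, in electronic energy in the gas phase, lowers the barrier, counted from the reactant at its lowest located minimum, by 2.4 kcal/mol. A change of functional and basis set at once is the third case: going from B3LYP-D3(BJ)/def2-SVP to ωB97X-D/def2-TZVP//B3LYP-D3(BJ)/def2-SVP, in electronic energy in the gas phase, raises the barrier, counted from the reactant at its lowest located minimum, by 5.4 kcal/mol.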